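Which groups sit on or next to the reacting atoms of `[CH:7]#[N+:5][NH-:1].COC[C:9]#[CH:4]>>COC[c:9]1[cH:7][n:5][nH:1][cH:4]1`? On the left stand two molecules, `[CH:7]#[N+:5][NH-:1]` and `[CH:4]#[C:9]COC`. In the first, a chain of three atoms runs from C7 through N5 to N1. C7 carries one hydrogen and no other group, N1 carries one hydrogen as well, and N5 carries none. As drawn, N5 bears a formal plus charge and N1 a formal minus charge. In the second molecule, C4 is the terminal carbon of the triple bond and carries one hydrogen. C9 is the inner carbon of that triple bond and carries the methoxymethyl group: a methylene joined to C9, then an oxygen, then a methyl group. That is the one substituent at the reacting atoms, and every other position on them holds a hydrogen or nothing.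

The step drawn here, read from left to right, is a 1,3-dipolar cycloaddition of a nitrile imine to an alkyne.

Which atoms meet? The product, `COC[c:9]1[cH:7][n:5][nH:1][cH:4]1`, settles this through its labels. C7 of the first molecule is now bonded to C9 of the second, and N1 is now bonded to C4. The two ends of the chain have thus reached the two carbons of the triple bond. Two bonds form: C7-C9 and N1-C4.

What becomes of the bonds already present? No bond breaks. C7-N5 is a triple bond on the left of the arrow, and so is C9-C4. On the right, each of them is a ring bond of the product and neither is a triple bond. N5-N1 links the same two atoms on both sides.

Where does the substituent end up? The product is a pyrazole with the methoxymethyl group on C9. C9 stands between C7 and C4 and is bonded to neither nitrogen. C7 and C4 each keep their hydrogen, and N1 keeps its hydrogen too. N5 stands between N1 and C7. The product as drawn carries no formal charges.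

What do the reacting atoms look like between the two ends? At the saddle point, C7, N5, N1, C4 and C9 form a ring of five atoms.

A bond's progress is the share made of its change in Wiberg bond order from end to end of the path; the energies, electronic, in the gas phase, at B3LYP-D3(BJ)/def2-SVP, count from the complex of the two partners. 10.8 kcal/mol up to the saddle point, -105.3 kcal/mol from end to end of the path. The saddle point in numbers: C7-C9 2.34 Å (bond order 0.23) and N1-C4 2.39 Å (bond order 0.21).

On the mean the two forming bonds have come 17% of their way at the saddle point; the 149 steps of its class computed alike show a median of 15%, eight of ten between 13% and 17%: this step lies at the upper edge of that span, within a point of its end. Of these steps the half with a reaction energy of -107.9 kcal/mol or under has its saddle points at a median of 14%, the other half at 16%: 2 points apart, the more downhill half the less far along, but step by step the tie is weak (a correlation of +0.44 between reaction energy and progress; under +0.50): in this class the two halves do not part clearly; this step is of the less downhill half. Beside two other classes computed alike, from the most downhill on, each with its median reaction energy and the median of how far the bonds have come at its saddle points: this step's class, 149 steps: -107.9 kcal/mol, 15%; a 4 pi electrocyclic ring closure of a pentadienyl cation, 43 steps: -19.5 kcal/mol, 29%; a [2+2] cycloreversion of a beta-lactam to an alkene and an isocyanate, 34 steps: +13.8 kcal/mol, 66%. A next step of this step's class has 2 points to allow for around the class's median: eight of ten or more of its steps keep within that.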